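Groups at the reacting atoms, read straight off the drawing: `CCC[S@:1]([CH2:8][C:7](C)=[CH2:4])=[N:3]C(C)=O>>CCC[S:1][N:3](C(C)=O)[CH2:4][C:7](C)=[CH2:8]`. S1 carries a propyl group, the methylene carbon C8 and a double bond to N3, and N3 carries an acetyl group. C8 is joined to C7, which bears a methyl group and a double bond to the terminal methylene carbon C4. S1 is drawn as a stereocentre with a defined configuration.

As drawn, from left to right, this step is a [2,3] rearrangement of an allyl sulfilimine to an N-allyl sulfenamide.

The reacting atoms are S1, N3, C4, C7 and C8. C4-N3 forms, joining the terminal alkene carbon to nitrogen. C8-S1 breaks, detaching the allyl unit from sulfur at its other end. C4-C7 drops to a single bond and C7-C8 rises to a double bond. The sulfur-nitrogen bond, drawn double in the reactant, is drawn single in the product. New in the product: N3 bears S1, C4 and the acetyl group, S1 has just N3 and the propyl group as neighbours and carries no stereo mark, and the alkene ends in C8.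

Both barriers are electronic energies in the gas phase, counted from the reactant at its lowest located minimum, on geometries from B3LYP-D3(BJ)/def2-SVP. From B3LYP-D3(BJ)/def2-SVP to ωB97M-V/def2-TZVP this step's barrier goes from 14.1 kcal/mol to 26.0 kcal/mol: by +11.9 kcal/mol. The median move among 70 steps of its class computed alike is +10.6 kcal/mol; eight of ten are found in the span from +9.0 kcal/mol to +12.0 kcal/mol: this step lies inside that span. The ωB97M-V/def2-TZVP barrier of a next step computed alike is estimated from its B3LYP-D3(BJ)/def2-SVP barrier by adding the class's median, and 1.6 kcal/mol is the allowance: in eight of ten cases or more a counted step stayed within the allowance. This step's own barriers, 14.1 kcal/mol at B3LYP-D3(BJ)/def2-SVP and 26.0 kcal/mol at ωB97M-V/def2-TZVP, differ by 11.9 kcal/mol; the sum comes to 24.7 kcal/mol with the median, 1.3 kcal/mol away: within the allowance. This step is one of the 70 steps counted.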